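Student: For the step `CC[S+:4]([CH2:2][CH3:3])[CH-:7]c1cc(F)cc(F)c1>>[CH2:3]=[CH2:2].CC[S:4][CH2:7]c1cc(F)cc(F)c1`, how do the atoms get from the left side to the right side?

Tutor: Start with the bonds that have to be made and broken. H3-C7 forms, H3-C3 breaks and C2-S4 breaks. Now read the left-hand structure, `CC[S+:4]([CH2:2][CH3:3])[CH-:7]c1cc(F)cc(F)c1`. S4 is drawn as a cationic centre and holds three carbon groups: a plain ethyl group, the chain of C2 and C3, and C7. C7 is drawn as an anionic carbon and is joined to a benzene ring with fluorine on two of its carbons. H3 stands on C3, the methyl end of that chain. C3 is joined to C2, and C2 is joined to S4.

Now the right-hand side. C2 and C3 leave as `[CH2:3]=[CH2:2]`, and C3-C2 rises to a double bond. S4 stays joined to the plain ethyl group and to C7, and C7 now holds the former H3, which gives `CC[S:4][CH2:7]c1cc(F)cc(F)c1`. On this side S4 and C7 are both drawn neutral. So H3 has to pass from C3 to C7, and S4 has to let go of C2.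

The step drawn here, read from left to right, is an alpha',beta elimination of a free sulfonium ylide over five centres, the ylide carbon taking the beta hydrogen, giving an alkene and a sulfide.

For the numbers from the calculation, two conventions apply. By bond order is meant the Wiberg bond order in the IAO basis, by charge the IAO charge. Energies are given in electronic energy at B3LYP-D3(BJ)/def2-SVP in the gas phase and a barrier is counted from the minimum at the reactant end of the path, unless something else is named.

Keep your eye on H3 between C3 and C7, and on C2 and S4. 50% into the stretch of the path in which the bonds change, the electronic energy at B3LYP-D3(BJ)/def2-SVP in the gas phase stands at 12.8 kcal/mol above the minimum at the reactant end of the path; H3-C7 is 1.78 Å long (bond order 0.17), H3-C3 is 1.17 Å long (0.76), C2-S4 is 2.40 Å long (0.44).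

Where does the transition state lie? The transition state comes at 57% of the stretch of the path in which the bonds change. Does that make it an early or a late transition state? Early or late is judged here by the bond orders: on average the three forming and breaking bonds have come 41% of their way at the transition state (early under 40%, late over 60%), which makes it central; the place on the way, in per cent of the stretch, is a second measure. How high is the transition state? The calculation gives a barrier of 13.8 kcal/mol above the minimum at the reactant end of the path, in electronic energy at B3LYP-D3(BJ)/def2-SVP in the gas phase. Beside it stands a barrier of 23.4 kcal/mol above the minimum at the reactant end of the path, in electronic energy at ωB97M-V/def2-TZVP//B3LYP-D3(BJ)/def2-SVP in the gas phase.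

Do H3-C3 and H3-C7 change together or one after the other? Along the path H3-C3 and H3-C7 change together. The path runs in one stage. And where does C2-S4 stand at the transition state? At the transition state, C2-S4 is further along than H3-C7. At the transition state, C2-S4 is further along than H3-C3.

Then look once more at H3, C7, C2 and S4. 100% into the stretch of the path in which the bonds change, the electronic energy at B3LYP-D3(BJ)/def2-SVP in the gas phase stands at 13.3 kcal/mol below the minimum at the reactant end of the path; H3-C7 is 1.11 Å long (bond order 0.89), H3-C3 is 2.12 Å long (0.04), C2-S4 is 2.83 Å long (0.06).

The point at 100% of that stretch is not the path's end: its energy stands 8.0 kcal/mol above the minimum at the product end of the path. The whole step has a reaction energy that comes to -21.3 kcal/mol between the minima at the two ends of the path, in electronic energy at B3LYP-D3(BJ)/def2-SVP in the gas phase.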